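In `N#C[C:1]1=[CH:2][CH:7]=[CH:3]C[CH2:4]1` a cyano group sits on C1, one end of a conjugated diene that runs from C1 over C2 and C7 to C3. The ring has six members. C4, the saturated neighbour of C1, carries H4, and one further methylene group links C4 to C3.

What has to change to reach `N#C[C:1]1=[CH:4]C[CH2:3][CH:7]=[CH:2]1`? H4-C4 breaks and H4-C3 forms. C4-C1 rises to a double bond, C1-C2 drops to a single bond, C2-C7 rises to a double bond, and C7-C3 drops to a single bond. The cyano group stays on C1, which is an inner diene carbon in the product; the diene now runs from C4 over C1 and C2 to C7.

Where do the geometries come from? The saddle point and the minima on both sides were optimised at B3LYP-D3(BJ)/def2-SVP in the gas phase; each other level is a single point on those structures.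

How high is the saddle point, and how does the number differ among the levels applied here? A convention is needed before any energy: barriers are counted from the reactant at its lowest located minimum; unless something else is named they are given in electronic energy, in the gas phase, at B3LYP-D3(BJ)/def2-SVP.

For the hydrogen shift from C4 to C3, the optimisation level itself yields a 44.7 kcal/mol barrier in electronic energy above the reactant at its lowest located minimum at B3LYP-D3(BJ)/def2-SVP in the gas phase.

What do the other levels give? With the same basis set, the hydrogen transfer has a 42.7 kcal/mol barrier in electronic energy above the reactant at its lowest located minimum at PBE0-D3(BJ)/def2-SVP//B3LYP-D3(BJ)/def2-SVP in the gas phase. On the same structures there is a 45.5 kcal/mol barrier in electronic energy above the reactant at its lowest located minimum at M06-2X/def2-TZVP//B3LYP-D3(BJ)/def2-SVP in the gas phase. Next comes a 46.3 kcal/mol barrier in electronic energy above the reactant at its lowest located minimum at ωB97X-D/def2-TZVP//B3LYP-D3(BJ)/def2-SVP in the gas phase. The remaining level assigns the step a 45.5 kcal/mol barrier in electronic energy above the reactant at its lowest located minimum at ωB97M-V/def2-TZVP//B3LYP-D3(BJ)/def2-SVP in the gas phase.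

How do the two isomeric dienes compare in energy? The calculation finds a reaction energy of 1.8 kcal/mol in electronic energy between the separate, relaxed molecules of the two sides at B3LYP-D3(BJ)/def2-SVP in the gas phase. The other small-basis level has a reaction energy of 1.8 kcal/mol in electronic energy between the separate, relaxed molecules of the two sides at PBE0-D3(BJ)/def2-SVP//B3LYP-D3(BJ)/def2-SVP in the gas phase. Then come a reaction energy of 1.3 kcal/mol in electronic energy between the separate, relaxed molecules of the two sides at M06-2X/def2-TZVP//B3LYP-D3(BJ)/def2-SVP in the gas phase and a reaction energy of 1.4 kcal/mol in electronic energy between the separate, relaxed molecules of the two sides at ωB97X-D/def2-TZVP//B3LYP-D3(BJ)/def2-SVP in the gas phase. The series closes with a reaction energy of 1.1 kcal/mol in electronic energy between the separate, relaxed molecules of the two sides at ωB97M-V/def2-TZVP//B3LYP-D3(BJ)/def2-SVP in the gas phase.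

What are the shifts of the barrier against the level of the geometries? In electronic energy in the gas phase, the change from B3LYP-D3(BJ)/def2-SVP to PBE0-D3(BJ)/def2-SVP//B3LYP-D3(BJ)/def2-SVP lowers the barrier, counted from the reactant at its lowest located minimum, by 1.9 kcal/mol. In electronic energy in the gas phase, the change from B3LYP-D3(BJ)/def2-SVP to M06-2X/def2-TZVP//B3LYP-D3(BJ)/def2-SVP moves the barrier, counted from the reactant at its lowest located minimum, by 0.9 kcal/mol, which counts as about the same. In electronic energy in the gas phase, the change from B3LYP-D3(BJ)/def2-SVP to ωB97X-D/def2-TZVP//B3LYP-D3(BJ)/def2-SVP raises the barrier, counted from the reactant at its lowest located minimum, by 1.6 kcal/mol. In electronic energy in the gas phase, the change from B3LYP-D3(BJ)/def2-SVP to ωB97M-V/def2-TZVP//B3LYP-D3(BJ)/def2-SVP moves the barrier, counted from the reactant at its lowest located minimum, by 0.8 kcal/mol, which counts as about the same.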